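Bonds to make and break in `c1ccc([C@@H:8]2[CH:6]=[CH:5][S:3]2)nc1>>c1ccc(/[CH:8]=[CH:6]/[CH:5]=[S:3])nc1`: S3-C8 breaks, and no new link between two atoms forms. The rest is a reshuffle inside the same chain of atoms. S3-C5 rises to a double bond, C6-C8 rises to a double bond, and C5-C6 drops to a single bond. The starting ring has four atoms, one sulfur and three carbons. The product has no such ring, just an open chain with the sulfur at one end and the pyridine ring at the other. The pyridine ring is attached to C8 on both sides, and its own bonds stay as drawn. C8 is a stereocentre on the left and a plain alkene carbon on the right. As drawn, from left to right, this step is a four-electron ring opening of a 2H-thiete.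

When I plan around a step like this, I look for one number for the barrier, yet a single saddle point can be quoted in several ways. How high is the climb from the ring to the saddle point? From which structure is it counted? How much does the number depend on the method applied to the same structures?

Unless something else is named, an energy here is an electronic energy at ωB97M-V/def2-TZVP on geometries from B3LYP-D3(BJ)/def2-SVP in the gas phase and a barrier is counted from the reactant at its lowest located minimum. For this ring opening the calculation finds a barrier of 24.8 kcal/mol in electronic energy above the reactant at its lowest located minimum at ωB97M-V/def2-TZVP//B3LYP-D3(BJ)/def2-SVP in the gas phase.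

The starting point comes next. The minimum at the reactant end of the path is a starting point of its own. Counted from it, the same saddle point has a barrier of 23.1 kcal/mol in electronic energy above the minimum at the reactant end of the path at ωB97M-V/def2-TZVP//B3LYP-D3(BJ)/def2-SVP in the gas phase.

Now the method. Keep the saddle point and both minima exactly where they are, and change only the way the energy is worked out. Level after level on the same structures (the saddle point and the minima on both sides, from B3LYP-D3(BJ)/def2-SVP), the barrier in electronic energy above the reactant at its lowest located minimum in the gas phase reads 17.4 kcal/mol at B3LYP-D3(BJ)/def2-SVP, 15.8 kcal/mol at B3LYP/6-31G(d), 16.6 kcal/mol at B3LYP-D3(BJ)/6-31G(d), 21.9 kcal/mol at PBE0-D3(BJ)/def2-TZVP and 24.8 kcal/mol at ωB97M-V/def2-TZVP.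

One of those methods also supplied the structures. How far does each of the others sit from it? Going through them, with B3LYP-D3(BJ)/def2-SVP as the reference, B3LYP/6-31G(d)//B3LYP-D3(BJ)/def2-SVP gives a barrier, counted from the reactant at its lowest located minimum, that is 1.6 kcal/mol lower, in electronic energy in the gas phase. Next, with B3LYP-D3(BJ)/def2-SVP as the reference, B3LYP-D3(BJ)/6-31G(d)//B3LYP-D3(BJ)/def2-SVP moves the barrier, counted from the reactant at its lowest located minimum, by no more than 0.8 kcal/mol, in electronic energy in the gas phase: the two values count as about the same. And for the third, with B3LYP-D3(BJ)/def2-SVP as the reference, PBE0-D3(BJ)/def2-TZVP//B3LYP-D3(BJ)/def2-SVP gives a barrier, counted from the reactant at its lowest located minimum, that is 4.5 kcal/mol higher, in electronic energy in the gas phase.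

Where does the step lead? The ring opening has a reaction energy of -6.7 kcal/mol in electronic energy between the minima at the two ends of the path at ωB97M-V/def2-TZVP//B3LYP-D3(BJ)/def2-SVP in the gas phase. It also has a reaction energy of -14.8 kcal/mol in electronic energy between the minima at the two ends of the path at B3LYP-D3(BJ)/def2-SVP in the gas phase.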